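`C[CH3:5].O=[C:8]=[N:3]O`

What has to happen to C5-C8, H5-N3, C5-H5 and N3-C8 in `C[CH3:5].O=[C:8]=[N:3]O>>C[CH2:5][C:8](=O)[NH:3]O`?

The class of this step gathers steps that start from two molecules, drawn from a public data set and recomputed at one level, in each of which, as here, a carbon-carbon bond forms, a hydrogen-nitrogen bond forms, a carbon-hydrogen bond breaks and a carbon-nitrogen double bond becomes a single bond. For the class it counts which bonds change and which of them share an atom, nothing else in the molecules; no member has more than 10 non-hydrogen atoms.

What are the two molecules? `C[CH3:5]` is ethane: C5 carries a methyl group and three hydrogens, and H5 is one of those three. `O=[C:8]=[N:3]O` is an open chain of four heavy atoms. C8 has a double bond to an oxygen and a double bond to N3, and it bears no hydrogen. N3 bears a hydroxyl group and no hydrogen.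

Which bonds change, and between which atoms? C5-H5 breaks. H5-N3 forms, and this new bond gives N3 its hydrogen. C5-C8 forms, a new carbon-carbon bond that joins the two molecules. N3-C8 drops to a single bond.

Which atoms make up the saddle point's ring? The reacting atoms C5, H5, N3 and C8 form a ring of four atoms at the saddle point.

What is new in the product? `C[CH2:5][C:8](=O)[NH:3]O` is a hydroxamic acid with an open chain. C8 now bears an ethyl group, attached through C5, and N3 now bears the former H5 beside its hydroxyl group.

In this class two molecules meet at the saddle point; its barriers here are measured from the separated molecules, at B3LYP-D3(BJ)/def2-SVP, on that level's own geometries and harmonic frequencies, each gas ideal at 1 atm, 298.15 K. To the electronic barrier are added the changes in zero-point energy and thermal enthalpy and the entropy term, which is minus the temperature times the change in entropy. This step has an electronic barrier of 52.1 kcal/mol; in free energy it stands at 60.0 kcal/mol: a correction of +7.9 kcal/mol. +10.8 kcal/mol is the entropy term by itself: where two molecules moved and turned freely, one unit does so at the saddle point, and the rest has become vibration. +9.0 kcal/mol is the median correction over 75 of the class's steps, and +7.4 kcal/mol to +11.2 kcal/mol holds four in five of them; the step told here lies inside that range. Adding 9.0 kcal/mol to the electronic barrier of each of these steps gave the one in free energy to within 2.2 kcal/mol in at least four cases in five: the margin to keep. Here: 61.1 kcal/mol by the sum, 60.0 kcal/mol by the calculation: 1.1 kcal/mol apart, inside the margin.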